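The acetyl member: `CC(=O)[N-:1]/[N+:5](C)=[N:4]/C.C[C:3]#[C:8]CC#N>>CC(=O)[N:1]1[N:5](C)[N:4](C)[C:8](CC#N)=[C:3]1C`

The trifluoroacetyl member: `C/[N:4]=[N+:5](\C)[N-:1]C(=O)C(F)(F)F.C[C:3]#[C:8]CC#N>>C[N:4]1[N:5](C)[N:1](C(=O)C(F)(F)F)[C:3](C)=[C:8]1CC#N`

The pair shown is made of two reactions of a single class: from left to right as drawn, a 1,3-dipolar cycloaddition of an azimine to an alkyne each time.

One group separates the two structures: N1 bears an acetyl group in the acetyl member and a trifluoroacetyl group in the trifluoroacetyl member, with three fluorines in place of the three hydrogens on the carbon beyond the carbonyl.

Left-hand side, both members: two separate molecules. The azimine is an open chain with N1, N5 and N4 in a row. N1 carries the formal negative charge and the changed group, N5 carries the formal positive charge and a methyl group, and N4 carries a methyl group, with a double bond between N4 and N5. In the alkyne, C3 and C8 share the triple bond; C3 bears a methyl group and C8 a cyanomethyl group.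

Right-hand side, both members: one neutral molecule, built on a ring of five atoms: N1, N5, N4, C8 and C3. The new bonds are these: N4-C8 forms and N1-C3 forms. N4-N5 drops to a single bond, and C8-C3 drops to a double bond. The formal charges on N1 and N5 are gone.

Where the change stands: on both sides the group is attached directly to N1, an atom whose bonds change. Its carbonyl carbon is the atom bonded to N1, and the hydrogens or fluorines lie beyond that carbon, on the group's far end.

Two reaction energies within 1.0 kcal/mol of each other are too close to call; otherwise the more negative one is named as the lower; one definition serves both members: right-hand side less left-hand side, taken between the separate, relaxed molecules of the two sides; the four reaction energies are electronic energies, computed for the gas phase; the four numbers rest on the structures optimised at B3LYP-D3(BJ)/def2-SVP.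

The acetyl member's reaction energy at M06-2X/def2-TZVP amounts to -62.7 kcal/mol, the trifluoroacetyl member's to -59.1 kcal/mol; the acetyl member's reaction energy is the lower of the two, by 3.6 kcal/mol.

Taken at ωB97M-V/def2-TZVP, the reaction energy is -66.1 kcal/mol in the acetyl member's case and -62.8 kcal/mol in the trifluoroacetyl member's; the two differ by 3.3 kcal/mol, with the acetyl member the lower.

The difference, the trifluoroacetyl member's reaction energy less the acetyl member's, is what a formal exchange would cost or give: the trifluoroacetyl member's reaction forwards together with the acetyl member's backwards.

The shifts from M06-2X/def2-TZVP to ωB97M-V/def2-TZVP are -3.4 kcal/mol (the acetyl member) and -3.7 kcal/mol (the trifluoroacetyl member): the difference goes from +3.6 kcal/mol to +3.3 kcal/mol, a change of 0.3 kcal/mol.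

In this class, where 570 pairs of 377 reactions are counted, the median shift of a reaction energy is 2.8 kcal/mol in size, the median change of a difference 0.3 kcal/mol; eight in ten differences change by 0.7 kcal/mol or less; of 473 pairs with a lower member at M06-2X/def2-TZVP, that member is still the lower at ωB97M-V/def2-TZVP in 444, the other one in none, and the call is too close in 29; that count includes this pair.

Looking ahead to the next pair of this class, carry the difference at M06-2X/def2-TZVP over unchanged; eight times out of ten the difference at ωB97M-V/def2-TZVP lies within 0.7 kcal/mol of that; of the 473 ranked pairs the ranking survives in 444; the 0.3 kcal/mol of a difference compares with 2.8 kcal/mol for a reaction energy on its own: at least double; the counts compare one setting with the other and give no verdict on either level.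

For this pair the rule is off by 0.3 kcal/mol, a miss within the 0.7 kcal/mol that covers eight pairs in ten; at M06-2X/def2-TZVP as at ωB97M-V/def2-TZVP, the lower reaction energy belongs to the acetyl member.

How often such an estimate holds was counted on some computed cases of the class; for further cases it may hold less often.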